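Look at the reaction as drawn, `C/[N:2]=[CH:3]/[O:4][C:8](=O)c1ccc(Br)cc1>>C[N:2]([CH:3]=[O:4])[C:8](=O)c1ccc(Br)cc1`, and start with what sits on the reacting atoms: N2 carries a methyl group, C3 carries a hydrogen, and C8 is a carbonyl carbon that carries a para-bromophenyl ring. The step drawn here, read from left to right, is a Mumm rearrangement. What is the molecule on the left? Its backbone has N2 doubly bonded to C3, C3 singly bonded to O4, and O4 singly bonded to C8, with O4 standing between C3 and the carbonyl carbon. And the molecule on the right? There N2 is bonded to three carbons: the methyl carbon, C3 and C8. C3 is now a formyl carbon with O4 as its carbonyl oxygen, and C8 is the carbonyl carbon of a para-bromobenzoyl group. Which bonds are new, and which are gone? N2-C8 forms and O4-C8 breaks: the acyl carbon C8 passes from O4 to N2. C3-O4 rises to a double bond. C3-N2 drops to a single bond.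

Both levels are run on one set of geometries, from B3LYP-D3(BJ)/def2-SVP; reaction energies are differences between the reactant and the product, each at its lowest located minimum; the comparison is of electronic energies in the gas phase. At B3LYP-D3(BJ)/def2-SVP this step's reaction energy is -18.1 kcal/mol; at B3LYP-D3(BJ)/def2-TZVP it is -16.8 kcal/mol; that is a shift of +1.3 kcal/mol. Among the 155 steps counted for this class, the same change of level shifts the reaction energy by +2.1 kcal/mol in the median, by +1.2 kcal/mol to +2.9 kcal/mol in eight of ten; this step, one of those counted, lies inside that span. As to a further step of the class, add 2.1 kcal/mol to the value at B3LYP-D3(BJ)/def2-SVP, and the result estimates that step's reaction energy at B3LYP-D3(BJ)/def2-TZVP, usually to within 0.9 kcal/mol, as far as that span reaches from the median; it is the shift's spread that the margin measures: how near either level comes to the true value is another matter. For this step the rule yields -18.1 kcal/mol plus 2.1 kcal/mol, that is -16.0 kcal/mol; at B3LYP-D3(BJ)/def2-TZVP the calculation gives -16.8 kcal/mol, 0.8 kcal/mol away, inside the margin; taken over unchanged, the value at B3LYP-D3(BJ)/def2-SVP would lie 1.3 kcal/mol from the one at B3LYP-D3(BJ)/def2-TZVP.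

How often such an estimate holds was counted on some computed cases of the class; for further cases it may hold less often.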